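Start with what sits on the reacting atoms. `CC(=O)[CH:3]=[N+:4]=[N-:9]` has an acetyl group and a hydrogen on C3, with N4 next to it and N9 at the end of the chain. `CC[CH:1]=[C:8](C)C` has an ethyl group and a hydrogen on C1, and two methyl groups on C8. C3 and N9 add across C1 and C8, and a five-membered ring closes in which N4 and N9 are bonded to each other. Drawn for path 3, that reads `CC(=O)[CH:3]=[N+:4]=[N-:9].CC[CH:1]=[C:8](C)C>>CC[C@H:1]1[N:9]=[N:4][C@H:3](C(C)=O)[C:8]1(C)C`.

The ends can be paired in two ways. On paths 3 and 4, C3-C8 forms and N9-C1 forms: the acetyl-bearing carbon bonds to the carbon with the two methyl groups, and N9 bonds to the carbon with the ethyl group. On paths 1 and 2, C3-C1 forms and N9-C8 forms, the opposite pairing. Each pairing comes in two versions, with the same new bonds and the opposite configuration at C3 for the same drawn C1. On all four paths, C3-N4 drops to a single bond, and so does the bond between C1 and C8.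

What is open is plain enough. How far has each new bond come at its transition state? How high is each barrier? Can the calculation separate the paths?

Take the bonds to begin with. Here the bond orders are of Wiberg's kind, in the IAO basis and the charges are IAO charges, at B3LYP-D3(BJ)/def2-SVP. In each transition state the reacting atoms form a ring of five atoms, s-trans, with the carbonyl oxygen on the side of its bond to C3 away from the double bond C3-N4. C3-C8 has made 35% of its change in bond order at the transition state of path 3, and N9-C1 has made 38% of its change in bond order. C3-C8 has made 35% of its change in bond order at the transition state of path 4, and N9-C1 has made 37% of its change in bond order. On the other pairing, C3-C1 has made 35% of its change in bond order at the transition state of path 1, and N9-C8 has made 34% of its change in bond order. C3-C1 has made 36% of its change in bond order at the transition state of path 2, and N9-C8 has made 35% of its change in bond order.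

Now the heights, and unless something else is named, barriers are counted from the separated molecules and given in electronic energy, in the gas phase, at ωB97M-V/def2-TZVP//B3LYP-D3(BJ)/def2-SVP. The calculation gives a barrier of 21.5 kcal/mol in electronic energy above the separated molecules at ωB97M-V/def2-TZVP//B3LYP-D3(BJ)/def2-SVP in the gas phase on path 3. Next comes a barrier of 21.6 kcal/mol in electronic energy above the separated molecules at ωB97M-V/def2-TZVP//B3LYP-D3(BJ)/def2-SVP in the gas phase on path 4. The other pairing shows a barrier of 20.1 kcal/mol in electronic energy above the separated molecules at ωB97M-V/def2-TZVP//B3LYP-D3(BJ)/def2-SVP in the gas phase on path 1. Beside it stands a barrier of 20.7 kcal/mol in electronic energy above the separated molecules at ωB97M-V/def2-TZVP//B3LYP-D3(BJ)/def2-SVP in the gas phase on path 2.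

Now the two versions of the C3-C1 pairing: the barrier in electronic energy above the separated molecules at ωB97M-V/def2-TZVP//B3LYP-D3(BJ)/def2-SVP in the gas phase of path 1 and that of path 2 lie 0.6 kcal/mol apart, which counts as about the same. On that pair, path 1 and path 2 lie too close to name a winner. On the C3-C8 pairing, the barrier in electronic energy above the separated molecules at ωB97M-V/def2-TZVP//B3LYP-D3(BJ)/def2-SVP in the gas phase on path 3, 21.5 kcal/mol, and that on path 4, 21.6 kcal/mol, are about the same. All four paths together cover a range of 1.5 kcal/mol between the lowest and the highest value of the barrier in electronic energy above the separated molecules at ωB97M-V/def2-TZVP//B3LYP-D3(BJ)/def2-SVP in the gas phase in the series.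

Does either new bond run ahead of its partner? At the transition state of path 3, N9-C1 and C3-C8 are about equally far along, and N9-C1 and C3-C8 are about equally far along at the transition state of path 4. Likewise, at the transition state of path 1, C3-C1 and N9-C8 are about equally far along, and C3-C1 and N9-C8 are about equally far along at the transition state of path 2. As for the place on the path, the transition state is early in all four paths.

What charge do C1 and C8 carry in the two pairings? Path 3 shows a charge of -0.14 e on C1 at the transition state of path 3 and a charge of 0.03 e on C8. Path 1 shows a charge of -0.14 e on C1 at the transition state of path 1 and a charge of 0.02 e on C8.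

And the finished rings? In rising order of the reaction energy in electronic energy between the separate, relaxed molecules of the two sides at ωB97M-V/def2-TZVP//B3LYP-D3(BJ)/def2-SVP in the gas phase: path 1, -34.5 kcal/mol; path 4, -32.4 kcal/mol, and path 2, -32.1 kcal/mol, and path 3, -31.5 kcal/mol, about the same.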